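Take the drawing first: `CC/[CH:6]=[N+:5](/C)[O-:9].C/[CH:3]=[CH:4]\CC#N>>CC[C@H:6]1[N:5](C)[O:9][C@H:3](C)[C@@H:4]1CC#N`. On the left-hand molecule, C6 carries an ethyl group and one hydrogen, N5 carries a methyl group and the formal positive charge, and O9 carries the formal negative charge. On the alkene, C3 carries a methyl group and C4 carries a cyanomethyl group, and each of these two carbons keeps one hydrogen. The step drawn here, read from left to right, is a 1,3-dipolar cycloaddition of a nitrone to an alkene.

Two bonds form: C6-C4 is one new bond and O9-C3 is the other. C6-N5 drops to a single bond and C4-C3 drops to a single bond. The product is a five-membered ring, with the ethyl-bearing carbon bonded to the carbon with the cyanomethyl group, and the methyl-bearing C3 bonded to O9.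

At the saddle point the reacting atoms form a ring of five atoms, in the endo shape, with methyl as the reference group. That saddle point and the minima on both sides were optimised at B3LYP-D3(BJ)/def2-SVP, and every other level here is a single point on those geometries. How high is the barrier at the geometry's own level? What number does each of the other levels give for this saddle point?

Energies are given in electronic energy at B3LYP-D3(BJ)/def2-SVP in the gas phase and a barrier is counted from the separated molecules, unless something else is named. For this pair of molecules the calculation gives a barrier that comes to 8.7 kcal/mol in electronic energy above the separated molecules at B3LYP-D3(BJ)/def2-SVP in the gas phase. The first single point brings a barrier that comes to 18.6 kcal/mol in electronic energy above the separated molecules at B3LYP/6-31G(d)//B3LYP-D3(BJ)/def2-SVP in the gas phase. Another basis set on that same functional brings a barrier that comes to 19.1 kcal/mol in electronic energy above the separated molecules at B3LYP/def2-SVP//B3LYP-D3(BJ)/def2-SVP in the gas phase. Next in line stands a barrier that comes to 14.2 kcal/mol in electronic energy above the separated molecules at B3LYP-D3(BJ)/def2-TZVP//B3LYP-D3(BJ)/def2-SVP in the gas phase. A different functional brings a barrier that comes to 15.3 kcal/mol in electronic energy above the separated molecules at M06-2X/def2-TZVP//B3LYP-D3(BJ)/def2-SVP in the gas phase. The last single point, with its own functional and basis set, yields a barrier that comes to 13.8 kcal/mol in electronic energy above the separated molecules at ωB97X-D/6-311+G(d,p)//B3LYP-D3(BJ)/def2-SVP in the gas phase.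

Now the far end of the step, the ring product set against the two starting molecules. The geometry's own level puts the step at a -30.6 kcal/mol reaction energy in electronic energy between the separate, relaxed molecules of the two sides at B3LYP-D3(BJ)/def2-SVP in the gas phase. The first single point has a -22.6 kcal/mol reaction energy in electronic energy between the separate, relaxed molecules of the two sides at B3LYP/6-31G(d)//B3LYP-D3(BJ)/def2-SVP in the gas phase. The second has a -21.5 kcal/mol reaction energy in electronic energy between the separate, relaxed molecules of the two sides at B3LYP/def2-SVP//B3LYP-D3(BJ)/def2-SVP in the gas phase. The third has a -22.9 kcal/mol reaction energy in electronic energy between the separate, relaxed molecules of the two sides at B3LYP-D3(BJ)/def2-TZVP//B3LYP-D3(BJ)/def2-SVP in the gas phase. The fourth has a -32.3 kcal/mol reaction energy in electronic energy between the separate, relaxed molecules of the two sides at M06-2X/def2-TZVP//B3LYP-D3(BJ)/def2-SVP in the gas phase. The fifth has a -32.5 kcal/mol reaction energy in electronic energy between the separate, relaxed molecules of the two sides at ωB97X-D/6-311+G(d,p)//B3LYP-D3(BJ)/def2-SVP in the gas phase.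

How far does each barrier lie from the one at the geometry's own level? Take the levels in the order used above. First, going from B3LYP-D3(BJ)/def2-SVP to B3LYP/6-31G(d)//B3LYP-D3(BJ)/def2-SVP, in electronic energy in the gas phase, raises the barrier, counted from the separated molecules, by 9.9 kcal/mol. Next, going from B3LYP-D3(BJ)/def2-SVP to B3LYP/def2-SVP//B3LYP-D3(BJ)/def2-SVP, in electronic energy in the gas phase, raises the barrier, counted from the separated molecules, by 10.4 kcal/mol. For the third single point, going from B3LYP-D3(BJ)/def2-SVP to B3LYP-D3(BJ)/def2-TZVP//B3LYP-D3(BJ)/def2-SVP, in electronic energy in the gas phase, raises the barrier, counted from the separated molecules, by 5.5 kcal/mol. For the fourth, going from B3LYP-D3(BJ)/def2-SVP to M06-2X/def2-TZVP//B3LYP-D3(BJ)/def2-SVP, in electronic energy in the gas phase, raises the barrier, counted from the separated molecules, by 6.6 kcal/mol. For the fifth, going from B3LYP-D3(BJ)/def2-SVP to ωB97X-D/6-311+G(d,p)//B3LYP-D3(BJ)/def2-SVP, in electronic energy in the gas phase, raises the barrier, counted from the separated molecules, by 5.1 kcal/mol.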